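The forecaster could see the two drawn structures, the list of bonds that change, the method and the medium; it could see no number of the calculation. The reactant `[H]/N=[C:8]1\[C-:4](C)[C@@H:3](C)[NH2+:6]1` is a ring of four atoms. In it C8 bears an exocyclic imine nitrogen, C4 is drawn with a negative formal charge and a methyl group, C3 carries a hydrogen and a methyl group, and N6 is drawn as a positively charged nitrogen with two hydrogens. The product `[H]/N=[C:8](\[C:4](C)=[CH:3]/C)[NH2:6]` is an open chain without formal charges. As drawn, N6-C3 breaks and the ring opens. N6 stays attached to C8 as an amino group. As drawn, C4-C3 rises to a double bond.

The forecaster reasoned that the electron pair on C4 would push toward C3 while N6 would leave with the pair of the breaking bond. It reasoned that opening the small ring, cancelling the two formal charges and creating a conjugated alkene should all make the step easy. The forecaster argued that the pair on C4 would already be spread toward C8, so that it could be redirected to C3 with little reorganization. In the forecaster's view a cationic nitrogen that becomes neutral should be a good leaving group. It thought that the charged reactant would be especially unstable without a surrounding medium, so that the driving force should be large. From this driving force the forecaster concluded that the saddle point would come early, that the breaking bond would be only moderately stretched there, and that the barrier would be low.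

The geometry comes next. The calculation gives an N6-C3 distance of 1.53 Å at the reactant end of the path and an N6-C3 distance of 1.89 Å at the transition state. For the electronic side, by bond order is meant the Wiberg bond order in the IAO basis, by charge the IAO charge, at B3LYP-D3(BJ)/def2-SVP. The calculation finds an N6-C3 bond order of 0.56 at the transition state, and N6-C3 has made 39% of its change in bond order. The other ring bonds show a C4-C3 bond order of 1.24, a C8-C4 bond order of 1.28 and a C8-N6 bond order of 0.90. On the leaving nitrogen the calculation puts a charge of -0.24 e on N6 at the reactant end of the path and a charge of -0.36 e on N6 at the transition state. As for the course of the opening, along the path the bonds change in one stage.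

The remaining question is how high the saddle point lies. On the energies, what follows is electronic energy at M06-2X/def2-TZVP on geometries from B3LYP-D3(BJ)/def2-SVP in the gas phase wherever nothing else is named, with each barrier counted from the minimum at the reactant end of the path. The calculation gives a barrier of 17.4 kcal/mol in electronic energy above the minimum at the reactant end of the path at M06-2X/def2-TZVP//B3LYP-D3(BJ)/def2-SVP in the gas phase. For the whole step it gives a reaction energy of -49.2 kcal/mol in electronic energy between the minima at the two ends of the path at M06-2X/def2-TZVP//B3LYP-D3(BJ)/def2-SVP in the gas phase.

On the position of the saddle point: the blind forecast that the transition state would be early holds: the saddle point is early. On the length of the breaking bond: the blind forecast of 1.95 Å for N6-C3 at the transition state came out 0.06 Å too long, which counts as a hit. On the barrier: the blind forecast of 8.0 kcal/mol for the barrier in electronic energy above the minimum at the reactant end of the path at M06-2X/def2-TZVP//B3LYP-D3(BJ)/def2-SVP in the gas phase came out 9.4 kcal/mol too low.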